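Bonds to settle in `COC(=O)Oc1cc[c:7]([O:5]/[C:1](C(F)(F)F)=[N:2]/C)cc1>>COC(=O)Oc1cc[c:7]([N:2](C)[C:1](C(F)(F)F)=[O:5])cc1`: C7-N2 has to be made and C7-O5 has to be broken. As drawn, from left to right, this step is a Chapman rearrangement.

Notes to self on what is drawn. The reactant is a single neutral molecule, an aryl imidate, and no partner enters the step. C7 is a carbon of a six-membered benzene ring, and in the reactant it carries O5. O5 links the ring to C1, the imidate carbon. C1 carries a trifluoromethyl group and is double-bonded to N2. N2 carries one methyl group and has no bond to the ring yet. Para to C7 the ring bears a methyl carbonate group: an oxygen on the ring, then a carbonyl carbon, then a methoxy group. None of the labelled atoms stands in that group, and none of its bonds is among those that change. The remaining ring positions carry hydrogens, and no bond to hydrogen changes either.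

Four bonds are involved. C7-N2 forms and C7-O5 breaks, so the ring carbon exchanges its oxygen for a nitrogen within the same molecule. O5-C1 rises to a double bond, and C1-N2 drops to a single bond. The product is a tertiary amide and an isomer of the reactant: N2 now bears the ring beside its methyl group, and C1 bears O5 as a carbonyl oxygen beside the trifluoromethyl group. Neither side carries a formal charge as drawn.

The geometries come from B3LYP-D3(BJ)/def2-SVP; the barriers, electronic energies in the gas phase, count from the reactant at its lowest located minimum. From B3LYP/def2-SVP to B3LYP-D3(BJ)/def2-SVP this step's barrier goes from 44.8 kcal/mol to 44.2 kcal/mol: by -0.6 kcal/mol. Its class, 117 steps computed alike, has a median of -0.3 kcal/mol for that change, with eight of ten from -1.6 kcal/mol to +0.2 kcal/mol: this step lies inside that span. A small median move, -0.3 kcal/mol: what counts on a next step of this class computed alike is the allowance, 1.3 kcal/mol around the barrier at B3LYP/def2-SVP with the median added: it held in eight of ten or more of these steps. For this step too the sum came within the allowance: 44.5 kcal/mol, 0.3 kcal/mol from its barrier at B3LYP-D3(BJ)/def2-SVP; taken as it is, the barrier at B3LYP/def2-SVP misses that at B3LYP-D3(BJ)/def2-SVP by 0.6 kcal/mol; this step is itself among the 117 steps counted.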